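`C[C:3]1(C)[CH:8]=[CH:2][C:7](c2cccc(C#N)c2)=[CH:1][S:5]1`

Two methyl groups on C3 and a meta-cyanophenyl group on C7 stand out in the step as drawn, `C[C:3]1(C)[CH:8]=[CH:2][C:7](c2cccc(C#N)c2)=[CH:1][S:5]1>>C[C:3](C)=[CH:8]/[CH:2]=[C:7](/c1cccc(C#N)c1)[CH:1]=[S:5]`. As drawn, from left to right, this step is a six-electron ring opening of a 2H-thiopyran, in which the bond from sulfur to the saturated ring carbon breaks, to an open-chain thiocarbonyl compound with a cis middle double bond. The starting ring has six members: S5, C1, C7, C2, C8 and C3. C3 is the saturated ring carbon, a quaternary centre that carries its two methyl groups and is bonded to S5 and C8, with no hydrogen on it. S5 has two neighbours, C3 on one side and C1 on the other, and both are ring atoms. C1 bears one hydrogen and is joined to C7 by a double bond. C7 carries the aryl ring, on which the cyano group stands meta to the point of attachment. A single bond, C2-C7, links that double bond to the second ring double bond, C8-C2, and C2 and C8 each bear one hydrogen. S5-C3 breaks, and the ring opens. S5-C1 rises to a double bond, and S5 now bears C1 alone, as the sulfur of a thiocarbonyl end. C7-C1 drops to a single bond. C2-C7 rises to a double bond, and the aryl group now sits on that double bond. C8-C2 drops to a single bond. C3-C8 rises to a double bond, and C3 now forms an alkene end with its two methyl groups. In this class one molecule passes through the saddle point; its barriers here are measured from the reactant at its lowest located minimum, at B3LYP-D3(BJ)/def2-SVP, gas phase, on that level's own geometries and harmonic frequencies. Zero-point energy is what a molecule's vibrations keep at absolute zero; a barrier takes in its change from starting point to saddle point. With zero-point energy the barrier of this step reads 22.3 kcal/mol, in electronic energy 23.8 kcal/mol: they differ by the correction, -1.5 kcal/mol. Among 53 steps of this class the correction runs from -1.5 kcal/mol to -1.2 kcal/mol in four cases of five, with -1.4 kcal/mol as its median; the step told here lies at the lower end of that range. With 1.4 kcal/mol taken off, the electronic barrier met the barrier with zero-point energy within 0.2 kcal/mol in at least four of five counted steps; the same serves for a further step of the class. 23.8 kcal/mol less 1.4 kcal/mol leaves 22.4 kcal/mol; computed: 22.3 kcal/mol; the gap, 0.1 kcal/mol, lies inside the margin.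

How often such an estimate holds was counted on some computed cases of the class; for further cases it may hold less often.

B3LYP-D3(BJ)/def2-SVP puts this step's electronic barrier too low: on the same geometries ωB97M-V/def2-TZVP gives 31.9 kcal/mol.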